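`c1ccc([C:1]#[N+:8][S-:4])cc1.C1CC1[C:5]#[CH:6]>>c1ccc(-[c:1]2[n:8][s:4][cH:6][c:5]2C2CC2)cc1`

`c1ccc([C:1]#[N+:8][S-:4])cc1.COC[C:5]#[CH:6]>>COC[c:5]1[c:1](-c2ccccc2)[n:8][s:4][cH:6]1`

Taken from left to right as drawn, each of the two reactions is a 1,3-dipolar cycloaddition of a nitrile sulfide to an alkyne.

Both reactions have the same nitrile sulfide on the left-hand side, `[S-:4][N+:8]#[C:1]c1ccccc1`: a phenyl group is attached to C1, C1 is triply bonded to N8, and N8 is singly bonded to S4, with a formal positive charge on N8 and a formal negative charge on S4. Beside it stands a terminal alkyne with the triple bond C5-C6, where C6 bears hydrogen and C5 bears the group that varies: `[CH:6]#[C:5]C1CC1` in the cyclopropyl member and `[CH:6]#[C:5]COC` in the methoxymethyl member. The right-hand side of each reaction is one molecule, a five-membered ring bearing a phenyl group. Its ring atoms run C1, N8, S4, C6, C5 and back to C1. C1-C5 and S4-C6 are the two new bonds in both reactions, and they close the ring. The triple bonds between C1 and N8 and between C5 and C6 are gone, each atom pair now joined by a ring bond, and the formal charges on N8 and S4 are gone as well.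

The one changed group is a cyclopropyl ring in the cyclopropyl member and a methoxymethyl group, attached through its methylene carbon, in the methoxymethyl member. On the left-hand side it is attached directly to C5, an atom of the triple bond and an end of the new bond C1-C5. On the right-hand side it is attached to the same atom, now a ring carbon bonded to C1 and C6.

For both members the reaction energy is taken between the separate, relaxed molecules of the two sides, right-hand side less left-hand side; lower means further towards the negative; at 1.0 kcal/mol or less apart, two reaction energies are too close to call; the same structures, those optimised in the gas phase, are used in both media; what is compared throughout is the electronic reaction energy at B3LYP-D3(BJ)/def2-SVP.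

In the gas phase the cyclopropyl member shows a reaction energy of -77.5 kcal/mol, the methoxymethyl member one of -81.6 kcal/mol; the methoxymethyl member's reaction energy is the lower of the two, by 4.1 kcal/mol.

Taken in a conductor-like polarizable continuum model of toluene, the reaction energy is -75.7 kcal/mol in the cyclopropyl member's case and -79.6 kcal/mol in the methoxymethyl member's: the methoxymethyl member is lower in reaction energy by 3.9 kcal/mol.

The methoxymethyl member's reaction energy less the cyclopropyl member's equals the energy of an exchange on paper, in which the methoxymethyl member's reaction runs forwards and the cyclopropyl member's backwards.

Putting the conductor-like model of toluene in place of the gas phase shifts the cyclopropyl member's reaction energy by +1.8 kcal/mol and the methoxymethyl member's by +2.0 kcal/mol; the difference between the two changes by 0.2 kcal/mol, from -4.1 kcal/mol to -3.9 kcal/mol.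

The count for this class covers 434 pairs built from 325 reactions: this change of medium shifts a reaction energy by 1.8 kcal/mol and the difference within a pair by 0.2 kcal/mol, median sizes; in eight pairs out of ten the difference changes by at most 0.5 kcal/mol; of 229 pairs with a lower member in the gas phase, that member is still the lower in the conductor-like model of toluene in 209, the other one in none, and the call is too close in 20; this pair is one of the pairs counted for the class.

For a pair of the class that was not counted, take the difference in the conductor-like model of toluene to be its value in the gas phase: within 0.5 kcal/mol of that value eight times out of ten; of the 229 ranked pairs the ranking survives in 209; one reaction energy alone shifts by 1.8 kcal/mol in the median, at least double the 0.2 kcal/mol of a difference; agreement between the two settings is counted; the accuracy of the continuum model is a separate matter.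

In this pair the difference changes by 0.2 kcal/mol, within the rule's 0.5 kcal/mol; and the methoxymethyl member keeps the lower reaction energy from the gas phase to the conductor-like model of toluene.

How often such an estimate holds was counted on some computed cases of the class; for further cases it may hold less often.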